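The bond to be made in `CC(=O)[N:7]=[S@:6](c1ccccc1)[CH2:1][C:3](Cl)=[CH2:4]>>CC(=O)[N:7]([CH2:4][C:3](Cl)=[CH2:1])[S:6]c1ccccc1` is C4-N7, and the bond to be broken is C1-S6. As drawn, from left to right, this step is a [2,3] rearrangement of an allyl sulfilimine to an N-allyl sulfenamide. The reactant has a sulfur atom, S6, with three partners: a phenyl group, the methylene carbon C1 and the nitrogen N7, to which it is drawn with a double bond. S6 is drawn as a stereocentre, and the product as drawn has none. N7 carries an acetyl group, and in the reactant S6 is its one other partner. C1 is joined to C3, which bears a chlorine atom and is double-bonded to the methylene carbon C4. Read from the nitrogen, the reacting atoms make an open chain of five: N7, S6, C1, C3, C4. The two ends of that chain, N7 and C4, are the atoms joined in the product. There N7 has three partners, namely the acetyl carbon, S6 and C4, while S6 has two, N7 and the phenyl group. The bond between sulfur and nitrogen is drawn single on this side. C3-C1 rises to a double bond, which makes C1 the methylene end of the alkene. C4-C3 drops to a single bond, and C4 is a methylene carbon between C3 and N7. Barriers are heights above the reactant at its lowest located minimum; the structures are the gas-phase ones throughout, and a solvent model is laid on them in single-point calculations; the level is B3LYP-D3(BJ)/def2-SVP throughout, and the kind of energy is electronic. This step's barrier is 12.2 kcal/mol in a conductor-like polarizable continuum model of acetonitrile and 11.7 kcal/mol in the SMD (solvation model based on density) continuum model of acetonitrile, a shift of -0.5 kcal/mol with the change of model. In the class as counted, 43 steps, the median of the shifts is -0.7 kcal/mol, and -0.8 kcal/mol to -0.4 kcal/mol is the span of eight in ten; this step belongs to those counted and lies within that span. For a further step that belongs to this class, take 0.7 kcal/mol off the value in the conductor-like model of acetonitrile, and the result estimates that step's barrier in the SMD model of acetonitrile, the margin being 0.3 kcal/mol (so far does the span reach from its median); the margin tells how well the one model's barrier can stand in for the other's, nothing on either model's accuracy. For the step at hand, 12.2 kcal/mol less 0.7 kcal/mol gives 11.5 kcal/mol; in the SMD model of acetonitrile the calculation finds 11.7 kcal/mol, and that leaves 0.2 kcal/mol, inside the margin; with nothing taken off the gap would be 0.5 kcal/mol. On the same geometries the more reliable ωB97M-V/def2-TZVP puts this step's gas-phase barrier 9.6 kcal/mol higher than B3LYP-D3(BJ)/def2-SVP does.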